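The forecaster could see the structures, the list of bonds that change, the level and the medium. It could see no number of the calculation. The step on view runs `FC(F)[C:1]1=[CH:3][C@@H:4](c2ccccc2)[N:7]=[N:6][CH2:9]1>>FC(F)[C:1](/[CH:3]=[CH:4]\c1ccccc1)=[CH2:9].[N:7]#[N:6]`. The step drawn here, read from left to right, is a retro-Diels-Alder loss of dinitrogen from a 3,6-dihydropyridazine to a diene.

The reactant, `FC(F)[C:1]1=[CH:3][C@@H:4](c2ccccc2)[N:7]=[N:6][CH2:9]1`, is a six-membered ring made of C1, C3, C4, N7, N6 and C9. C1 carries a difluoromethyl group, C4 carries a phenyl group, and C9 is a methylene. C1 and C3 share a double bond in the ring, and N6 and N7 share another. C4-N7 and C9-N6 break. C3-C1 drops to a single bond, while C4-C3 and C1-C9 each rise to a double bond. The two nitrogens leave as `N#N`, and the carbons remain as the diene `C=C(/C=C\c1ccccc1)C(F)F`.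

The forecaster reasoned that the two carbon-nitrogen single bonds were weak and that the azo group was eager to become a triple bond. It argued that the stability of the departing dinitrogen and of the conjugated diene would drive the fragmentation. The forecaster thought the difluoromethyl group was remote from the breaking bonds. It expected that group to nudge the barrier slightly up. The forecaster reasoned that the phenyl ring would stabilise the radical or allylic character developing at C4 as C4-N7 lengthened. That bond should stretch the more of the two. The methylene at C9 was expected to gain only allylic stabilisation, so C9-N6 should be only moderately elongated. The forecaster argued that the conjugation of the product diene would pull the transition state toward the reactant side. An early transition state was expected.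

The geometry comes first. The bond at the phenyl-bearing carbon starts as C4-N7 measuring 1.53 Å at the reactant end of the path and reaches C4-N7 measuring 1.98 Å at the transition state. The forecast of 2.25 Å for C4-N7 came out 0.27 Å too long. On the methylene side the ring starts with C9-N6 measuring 1.50 Å at the reactant end of the path and reaches C9-N6 measuring 1.71 Å at the transition state. The forecast of 2.05 Å for C9-N6 came out 0.34 Å too long. Set side by side, C4-N7 at the transition state, 1.98 Å, is longer than C9-N6, 1.71 Å.

Energies are the next question. The level is ωB97M-V/def2-TZVP//B3LYP-D3(BJ)/def2-SVP in the gas phase and the energies are given in electronic energy, unless something else is named; a barrier is counted from the minimum at the reactant end of the path. The balance between the two ends of the step comes out as a reaction energy of -36.4 kcal/mol in electronic energy between the minima at the two ends of the path at ωB97M-V/def2-TZVP//B3LYP-D3(BJ)/def2-SVP in the gas phase. The climb to the transition state comes to a 13.6 kcal/mol barrier in electronic energy above the minimum at the reactant end of the path at ωB97M-V/def2-TZVP//B3LYP-D3(BJ)/def2-SVP in the gas phase. The blind forecast of 28.0 kcal/mol for the barrier in electronic energy above the minimum at the reactant end of the path at ωB97M-V/def2-TZVP//B3LYP-D3(BJ)/def2-SVP in the gas phase came out 14.4 kcal/mol too high.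

The remaining question concerns the bonds along the way. Along the path the bonds change in one stage. For the electronic picture, charges are IAO charges and bond orders are Wiberg bond orders in the IAO basis, at B3LYP-D3(BJ)/def2-SVP. The two carbon-nitrogen bonds show a bond order of 0.49 for C4-N7 at the transition state and a bond order of 0.67 for C9-N6. The carbon chain of the future diene shows a bond order of 1.27 for C4-C3, a bond order of 1.19 for C1-C9 and a bond order of 1.57 for C3-C1. The departing nitrogens show a bond order of 2.35 for N6-N7. On the nitrogen atoms, the calculation has -0.09 e on N6 at the reactant end of the path and -0.04 e on N6 at the transition state. Their neighbour carries -0.10 e on N7 at the reactant end of the path and -0.07 e on N7 at the transition state. The bond orders also give a measure of progress: C4-N7 stands at 47% of its change in bond order, and C9-N6 stands at 30% of its change in bond order. On average the two breaking bonds stand at 38% of their change in bond order. The blind forecast that the transition state would be early holds: this is an early transition state.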